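`C[C:9]([CH:1]=[CH2:4])=[CH2:2].N#C/[CH:8]=[CH:3]/Cl`

Look at the two structures as drawn, and start with the partner that both reactions share, `N#C/[CH:8]=[CH:3]/Cl`. Its two alkene carbons are C8, which carries the cyano group, and C3, which carries the chlorine. The other reactant is a diene, a chain of four carbons running C4, C1, C9, C2, and in one member it is `[CH2:4]=[CH:1][C:9](=[CH2:2])C` and in the other `[CH2:4]=[CH:1][C:9](=[CH2:2])C1CC1`. What differs between them? One group on C9: methyl in the one, cyclopropyl in the other.

Where does that group sit relative to the reacting atoms? Two bonds form, C4-C3 and C2-C8, and a ring of six atoms closes. C9 forms no new bond of its own. Its neighbours are C1 and C2, and C2 is an end of the diene that takes a new bond. C1-C9 rises to a double bond, while C4-C1, C9-C2 and C3-C8 each drop to a single bond.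

What might the structures lead you to think? The forecaster reasoned that the donor strength of the diene would govern the reaction. It expected positive charge to build up across C1, C2 and C9 during bond formation. It took the group on C9 to be placed to stabilise that charge, probably mistakenly, since C9 is the middle carbon of that allyl unit and such a charge lies mainly on C1 and C2. The forecaster thought that a cyclopropyl group would be a considerably stronger donor than a methyl group. Its bent ring bonds should conjugate with the adjacent double bond. The forecaster expected the cyclopropyl member to have the lower barrier and guessed the size of the gap as well.

Unless something else is named, an energy here is an electronic energy at ωB97M-V/def2-TZVP on geometries from B3LYP-D3(BJ)/def2-SVP in the gas phase, and a barrier is counted from the separated molecules. The blind forecast that the cyclopropyl member would have the lower barrier holds: the barrier in electronic energy above the separated molecules at ωB97M-V/def2-TZVP//B3LYP-D3(BJ)/def2-SVP in the gas phase for the methyl member, 20.6 kcal/mol, is higher than that for the cyclopropyl member, 19.2 kcal/mol. On the size of the effect, the blind forecast of 1.5 kcal/mol for the gap by which the cyclopropyl member would lie below the other, both barriers taken in electronic energy above the separated molecules at ωB97M-V/def2-TZVP//B3LYP-D3(BJ)/def2-SVP in the gas phase, came out 0.1 kcal/mol too large, which counts as a hit.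

Now go from one member to the other: what does the change do to the barrier? The barrier in electronic energy above the separated molecules at ωB97M-V/def2-TZVP//B3LYP-D3(BJ)/def2-SVP in the gas phase of the cyclopropyl member lies 1.4 kcal/mol below that of the methyl member.

Turn to each member's transition state and take the forming bonds one at a time. Start with C2-C8, whose carbon C2 is joined directly to C9, and then go on to C4-C3 at the other end of the diene. Ask also what charge sits on the four carbons that carry these bonds. By bond order is meant the Wiberg bond order in the IAO basis, by charge the IAO charge, at B3LYP-D3(BJ)/def2-SVP. Across those bonds and carbons, the two members are about the same in the share of its change in bond order that C4-C3 has made, the share of its change in bond order that C2-C8 has made, the charge on C4, the charge on C2, the charge on C3 and the charge on C8, all at the transition state.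

How far along the path does each member stand? The transition state is early in both members. And where does the step end? The reaction energy in electronic energy between the separate, relaxed molecules of the two sides at ωB97M-V/def2-TZVP//B3LYP-D3(BJ)/def2-SVP in the gas phase for the methyl member, -50.3 kcal/mol, and that for the cyclopropyl member, -50.8 kcal/mol, are about the same.

Set beside those barriers, the barrier in electronic energy above the separated molecules at B3LYP-D3(BJ)/def2-SVP in the gas phase for the methyl member, 14.1 kcal/mol, is higher than that for the cyclopropyl member, 12.2 kcal/mol.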